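The groups at the reacting atoms can be read straight off the drawing: `[N-:5]=[N+:8]=[O:6].O=C(Oc1ccccc1)[CH:9]=[CH2:3]>>O=C(Oc1ccccc1)[C@H:9]1[N:5]=[N:8][O:6][CH2:3]1`. As drawn, from left to right, this step is a 1,3-dipolar cycloaddition of nitrous oxide to an alkene. In the alkene, C9 carries one hydrogen and the phenyl ester group, attached through its carbonyl carbon, while C3 is a plain methylene end with two hydrogens. The other partner is a chain of three atoms with no groups on it: O6 at one end, N8 in the middle with the formal positive charge, and N5 at the far end with the formal negative charge. Both ends of that chain are reacting atoms, and each finds its own alkene carbon. Two bonds form: O6-C3 and N5-C9. C3-C9 drops to a single bond, and O6-N8 drops to a single bond. The product carries a new ring with one oxygen and two nitrogens in it. C3 now bears O6, C9 now bears N5 beside its ester group and is a stereocentre as drawn, and the formal charges on N5 and N8 are gone. Counted from the separated molecules: electronic energies, gas phase, geometries from B3LYP-D3(BJ)/def2-SVP throughout. At B3LYP/def2-SVP this step's barrier is 28.0 kcal/mol, at B3LYP-D3(BJ)/def2-SVP 23.3 kcal/mol: a move by -4.7 kcal/mol. Eight of ten of the 79 steps of its class computed alike show a move between -6.5 kcal/mol and -4.7 kcal/mol, with a median of -5.7 kcal/mol: this step lies at the upper edge of that span. For a next step of this class computed alike, add the class's median to its barrier at B3LYP/def2-SVP and allow 1.0 kcal/mol either way for the barrier at B3LYP-D3(BJ)/def2-SVP: of the steps counted, eight of ten or more bear that out. If nothing is added, this step's barrier at B3LYP/def2-SVP is 4.7 kcal/mol off the one at B3LYP-D3(BJ)/def2-SVP; the class's median added gives a sum of 22.3 kcal/mol, 1.0 kcal/mol away: within the allowance. This step is itself among the 79 steps counted.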